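`CCN1[CH2:9][CH:2]=[CH:1][CH2:3]1`

Note to self: the ring nitrogen carries an ethyl group, and on each side of that nitrogen sits a methylene carbon, C9 and C3, in `CCN1[CH2:9][CH:2]=[CH:1][CH2:3]1>>CCn1[cH:9][cH:2][cH:1][cH:3]1.[H][H]`. The step drawn here, read from left to right, is a loss of dihydrogen from a five-membered ring (a 1,4-elimination across the ring).

Going round the ring as drawn: the nitrogen, C9, C2, C1, C3, and back to the nitrogen. That makes five ring atoms, four of them carbon. The one double bond of the reactant lies between C2 and C1, each of which has a single hydrogen. C9 is bonded to the nitrogen and to C2, and it holds two hydrogens, one of them H9. C3 is bonded to the nitrogen and to C1, and it also holds two hydrogens, one of them H3. C9 and C3 have no bond to each other. They are linked through the nitrogen on one side and through C2 and C1 on the other. The ethyl group has no bond on the list of changes, and neither do the two ring bonds to nitrogen.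

Now the changes, read from left to right. Two bonds break, H9-C9 and C3-H3. One bond forms, H9-H3, and it joins the two departing hydrogens into dihydrogen, the small product. In the ring, C9-C2 rises to a double bond, C1-C3 rises to a double bond, and C2-C1 drops to a single bond. The other product is a pyrrole: its two double bonds are new, each of its four ring carbons now bears one hydrogen, and its nitrogen still bears the ethyl group.

Both barriers count from the reactant at its lowest located minimum, at B3LYP-D3(BJ)/def2-SVP in the gas phase, with geometries and harmonic frequencies of that level; in this class one molecule passes through the saddle point. Vibrations keep half a quantum each even at absolute zero: the zero-point energy; its change on the way to the saddle point goes into the barrier. 45.5 kcal/mol in electronic energy, 41.0 kcal/mol with zero-point energy: a correction of -4.5 kcal/mol. Four in five of 159 counted reactions of the class show a correction from -5.1 kcal/mol to -4.5 kcal/mol, median -4.6 kcal/mol. For a further reaction of the class: its electronic barrier less 4.6 kcal/mol, margin 0.5 kcal/mol: enough in at least four of five counted reactions. For this reaction the median correction gives 40.9 kcal/mol, the computed barrier 41.0 kcal/mol: a gap of 0.1 kcal/mol, inside the margin.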